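`N[N:1]1[C:2](=O)[CH2:3][C:8]1=O`

What becomes of this four-membered ring when it splits, and how far is the barrier of such a step corrected?

Look at the ring of four reacting atoms at the saddle point, N1, C2, C3 and C8, where every changing bond lies; the step as drawn is `N[N:1]1[C:2](=O)[CH2:3][C:8]1=O>>O=[C:2]=[CH2:3].N[N:1]=[C:8]=O`. The steps classed with this one are steps that start from one molecule, taken from two public data sets and computed anew; they share one pattern of bonds with it: a carbon-carbon bond breaks, a carbon-nitrogen bond breaks, a carbon-carbon single bond becomes a double bond and a carbon-nitrogen single bond becomes a double bond. The sorting looks at the changing bonds and at which of them share an atom, at nothing beyond in the molecule; the members hold up to 9 non-hydrogen atoms.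

The reactant `N[N:1]1[C:2](=O)[CH2:3][C:8]1=O` is one molecule built on a drawn ring of four atoms. Nitrogen N1 stands in this ring between the carbonyl carbons C2 and C8, and the methylene carbon C3 links those same two carbons on the opposite side. Outside the ring, N1 bears an amino group, and C2 and C8 each bear a doubly bonded oxygen. Two opposite ring bonds are cut: C3-C8 breaks, and N1-C2 breaks. Of the other two ring bonds, C3-C2 rises to a double bond, and N1-C8 rises to a double bond. The products are two molecules: ketene `[CH2:3]=[C:2]=O`, in which C2 bears oxygen and C3 by double bonds, and amino isocyanate `N[N:1]=[C:8]=O`, in which C8 bears oxygen and N1 by double bonds.

The two barriers told here count from the minimum at the reactant end of the path; in this class one molecule passes through the saddle point; all at B3LYP-D3(BJ)/def2-SVP in the gas phase, the geometries and harmonic frequencies too. The zero-point energy is the vibrational energy left at absolute zero; the saddle point's share less the starting point's is added to the electronic barrier. A correction of -2.6 kcal/mol leads from this step's barrier of 51.6 kcal/mol in electronic energy to 49.0 kcal/mol with zero-point energy. In the 77 steps counted for this class the median correction is -3.1 kcal/mol, four in five from -3.9 kcal/mol to -1.9 kcal/mol; this step's correction lies inside that range. To estimate a further step of this class, take 3.1 kcal/mol off its electronic barrier and expect to be within 1.2 kcal/mol, as for at least four in five counted steps. 51.6 kcal/mol less 3.1 kcal/mol leaves 48.5 kcal/mol; computed: 49.0 kcal/mol; the gap, 0.5 kcal/mol, lies inside the margin.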